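What the forecaster could see was the pair of drawn structures, the list of bonds that change, and the level and medium at which an answer was wanted; no geometry of the saddle point, no energy and no bond order was at hand. The structures themselves say a good deal. The reactant `O=[CH:7][CH2:3]C[CH:5]=[O:9]` is an open chain with an aldehyde group at either terminus. The product `O=[CH:7][O:9][CH:5]1C[CH2:3]1` is a three-membered carbon ring that carries a formate ester group through O9. Setting the two drawings side by side, C3-C7 breaks, C3-C5 forms and closes the three-membered ring, and C7-O9 forms, so the formyl carbon C7 is bonded to carbon in the reactant and to oxygen in the product. The double bond C5-O9 drops to a single bond. The four reacting atoms C3, C5, O9 and C7 make up a four-membered ring at the transition state.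

From this the forecaster reasoned toward three things. The forecaster argued that C7 would have to depart as an electrophilic fragment, and that C3 would take on carbanion-like character with only weak support from the neighbouring carbonyl group. It reasoned that closing so small a ring would demand a sharply bent new carbon-carbon bond, and that nothing in the open chain would bring C7 close to O9 beforehand. So much reorganisation at once, with no compensating stabilisation, was expected to cost dearly, and the forecaster concluded that the barrier should exceed that of ordinary sigmatropic shifts. On the position of the transition state, the forecaster judged that the cost of the small ring should offset the gain from making an ester linkage, so that the two sides should be close in energy. The forecaster inferred that the transition state should therefore be central. On the lengths, the forecaster pictured C3-C5 as stretched beyond a normal single bond but within bonding reach. The new bond C7-O9 was expected to be the shorter of the two, since the forecaster thought carbon-oxygen bonds shorter in general and thought C7 electrophilic from the beginning.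

Now the calculation, geometry before energy. The saddle point shows C3-C5 at 1.83 Å and C7-O9 at 1.81 Å and C3-C7 at 2.10 Å at the transition state. A word on definitions is needed for what comes next: by bond order is meant the Wiberg bond order in the IAO basis, by charge the IAO charge, at B3LYP-D3(BJ)/def2-SVP on the data set's geometries. For the two new bonds, the bond order of C3-C5 at the transition state, 0.45, and that of C7-O9, 0.41, are about the same. The breaking bond shows a C3-C7 bond order of 0.38 at the transition state, and the carbonyl bond shows a C5-O9 bond order of 1.22. On how far each of the three has come: C3-C5 stands at 45% of its change in bond order, C7-O9 stands at 36% of its change in bond order, and C3-C7 stands at 62% of its change in bond order. For the formyl carbon's two bonds, C3-C7 is further along than C7-O9 at the transition state. Over all three, the three forming and breaking bonds have made 48% of their change in bond order on average at the transition state, and the calculation gives a synchronicity of 0.85 at the transition state. For the charges on the two atoms of the breaking bond, the calculation gives C3 with a charge of -0.33 e at the transition state and C7 with a charge of 0.34 e.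

The energies need their convention stated: barriers are counted from the reactant as the data set optimised it on its own; unless something else is named they are given in electronic energy, in the gas phase, at B3LYP-D3/TZVP. The RGD1 data set reports no path followed from this saddle point at a DFT level; it assigned the saddle point to this reaction with a trained classifier; the energies, at B3LYP-D3/TZVP, are the set's own, and the bond orders and charges are ours, at B3LYP-D3(BJ)/def2-SVP on the set's geometries. What is shown about the assignment of this saddle point goes as far as that statement and stops there. The calculation gives a barrier in electronic energy at B3LYP-D3/TZVP in the gas phase (above the reactant as the data set optimised it on its own) that comes to 74.3 kcal/mol. Between the two sides it gives an 11.0 kcal/mol reaction energy in electronic energy at B3LYP-D3/TZVP in the gas phase (between the molecules of the two sides, each as the data set optimised it on its own). At this level, the calculation puts the product further uphill than the forecaster's guess of two sides close in energy. For the way back it gives a reverse barrier in electronic energy at B3LYP-D3/TZVP in the gas phase (above the product as the data set optimised it on its own) that comes to 63.3 kcal/mol.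

The verdicts can be taken item by item. On the barrier: the blind forecast of 74.0 kcal/mol for the barrier in electronic energy at B3LYP-D3/TZVP in the gas phase (above the reactant as the data set optimised it on its own) lies 0.3 kcal/mol under the calculated value and counts as a hit. On the position of the transition state: the blind forecast that the transition state would be central holds: the transition state is central. On the ring-closing bond: the blind forecast of 2.05 Å for C3-C5 at the transition state is 0.22 Å longer than the calculated value. On the bond from the formyl carbon to oxygen: the forecast of 1.90 Å for C7-O9 is 0.09 Å longer than the calculated value and counts as a hit.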